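Bonds to make in `O=C1CC/[N+:3](=[CH:6]\C2CC2)[N-:2]1.N#CC[N:1]=[CH2:9]>>N#CC[N:1]1[N:2]2C(=O)CC[N:3]2[C@H:6](C2CC2)[CH2:9]1`: C6-C9 and N2-N1, two new bonds. Nothing drawn breaks outright, but C6-N3 drops to a single bond and C9-N1 drops to a single bond.

Reading the left side, the dipole partner is a five-membered ring of a carbonyl carbon, two methylene carbons, N3 and N2. N3 has the formal plus charge, N2 has the formal minus charge, and N2 is bonded to the carbonyl carbon. Outside the ring, N3 is double-bonded to C6, and C6 carries the cyclopropyl group. The other partner is an imine: C9 is a methylene end double-bonded to N1, and N1 carries the cyanomethyl group. On the right side, N1, N2, N3, C6 and C9 make a new five-membered ring, which shares N2 and N3 with the old ring, and both formal charges are gone.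

The step drawn here, read from left to right, is a 1,3-dipolar cycloaddition of an azomethine imine to an imine. This way round is one of two ways in which these two partners could add; calculation alone does not settle which way such partners take in an experiment.

For the numbers: the saddle point, exo in shape, and the minima on both sides were optimised at B3LYP-D3(BJ)/def2-SVP in gas phase. Every other level below is a single point on those geometries. Questions to keep in view: how high is the barrier at the geometry's own level? What does a single point with a different basis set give? What does a single point with a different functional and a different basis set give? How far does each land from the reference?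

Unless something else is named, barriers are counted from the separated molecules and given in electronic energy, in the gas phase, at B3LYP-D3(BJ)/def2-SVP. The calculation gives the step a 4.5 kcal/mol barrier above the separated molecules, in electronic energy at B3LYP-D3(BJ)/def2-SVP in the gas phase. Swapping the basis set brings a 4.7 kcal/mol barrier above the separated molecules, in electronic energy at B3LYP-D3(BJ)/6-31G(d)//B3LYP-D3(BJ)/def2-SVP in the gas phase. With a different functional and a different basis set, the saddle point comes out with an 11.9 kcal/mol barrier above the separated molecules, in electronic energy at M06-2X/def2-TZVP//B3LYP-D3(BJ)/def2-SVP in the gas phase.

Same order for the reaction energies. The geometry's own level assigns the step a reaction energy that comes to -15.4 kcal/mol between the separate, relaxed molecules of the two sides, in electronic energy at B3LYP-D3(BJ)/def2-SVP in the gas phase. The basis-set swap brings a reaction energy that comes to -12.8 kcal/mol between the separate, relaxed molecules of the two sides, in electronic energy at B3LYP-D3(BJ)/6-31G(d)//B3LYP-D3(BJ)/def2-SVP in the gas phase. The different functional and basis set give a reaction energy that comes to -13.4 kcal/mol between the separate, relaxed molecules of the two sides, in electronic energy at M06-2X/def2-TZVP//B3LYP-D3(BJ)/def2-SVP in the gas phase.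

Now the shifts in the barrier, in the same order. For the basis-set swap, with B3LYP-D3(BJ)/def2-SVP as the reference, B3LYP-D3(BJ)/6-31G(d)//B3LYP-D3(BJ)/def2-SVP moves the barrier, counted from the separated molecules, by no more than 0.2 kcal/mol, in electronic energy in the gas phase: the two values count as about the same. For the change of functional and basis set at once, with B3LYP-D3(BJ)/def2-SVP as the reference, M06-2X/def2-TZVP//B3LYP-D3(BJ)/def2-SVP gives a barrier, counted from the separated molecules, that is 7.4 kcal/mol higher, in electronic energy in the gas phase.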